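In `CC(=O)c1ccc([Se@:9]([CH2:8][CH3:5])=[O:2])cc1>>[CH2:5]=[CH2:8].CC(=O)c1ccc([Se:9][OH:2])cc1`, the bond to be made is H5-O2, and the bonds to be broken are H5-C5 and C8-Se9. As drawn, from left to right, this step is a selenoxide syn elimination.

What is the one reactant? It is `[CH3:5][CH2:8][Se@:9](=[O:2])c1ccc(C(C)=O)cc1`, an aryl ethyl selenoxide. Se9 bears three groups: O2, an ethyl group and a benzene ring, and it is drawn as a stereocentre. The ring carries an acetyl group para to Se9. That acetyl group and the six-membered ring stand outside the list of changing bonds.

Which atoms of the ethyl group react? Both of its carbons do. C8 is the methylene carbon attached to Se9, and it bears two hydrogens besides. C5 is the methyl end, and H5 is one of its three hydrogens.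

What lies between the hydrogen and its new partner? In the reactant, H5 stands on C5 and O2 stands on Se9. C5 and O2 share no bond, and the chain that links them runs through C8 and Se9. The whole change therefore takes place among five atoms: H5, C5, C8, Se9 and O2.

What comes out? Two molecules leave this one step. C5-C8 rises to a double bond in `[CH2:5]=[CH2:8]`, which is ethene, and each of its carbons bears two hydrogens. The other product, `CC(=O)c1ccc([Se:9][OH:2])cc1`, is a selenenic acid: Se9-O2 drops to a single bond, Se9 now bears only the aryl ring and O2, and O2 bears Se9 and the former H5.

Counted from the reactant at its lowest located minimum: electronic energies, gas phase, geometries from B3LYP-D3(BJ)/def2-SVP throughout.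

This step's barrier reads 25.5 kcal/mol at M06-2X/def2-TZVP and 26.4 kcal/mol at ωB97M-V/def2-TZVP, a move by +0.9 kcal/mol. That move has a median of +0.8 kcal/mol in its class (57 steps computed alike) and runs from +0.4 kcal/mol to +1.1 kcal/mol in eight of ten: this step lies inside that span. In eight of ten or more of these steps the class's median, added to the barrier at M06-2X/def2-TZVP, gave the barrier at ωB97M-V/def2-TZVP to within 0.4 kcal/mol: on a next step of the class computed alike allow for that much. For this step too the sum came within the allowance: 26.3 kcal/mol, 0.1 kcal/mol from its barrier at ωB97M-V/def2-TZVP; with nothing added the two barriers lie 0.9 kcal/mol apart; this step is one of the 57 steps counted.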